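Which bonds have to be made and broken in `C=N[O:1][CH2:2][O:3][C:9](=C)N>>[O:3]=[CH2:2].C=N[O:1][C:9](=C)N`? C9-O1 forms, C9-O3 breaks, C2-O1 breaks, and C2-O3 rises to a double bond. By its class are meant the steps of two public data sets, computed anew, that share its pattern of bonds formed, broken and changed in order between the same elements.

What is the molecule you start from? Read `C=N[O:1][CH2:2][O:3][C:9](=C)N` from the left. A terminal methylene carbon is doubly bonded to a nitrogen, and that nitrogen is singly bonded to O1. O1 is bonded to C2, C2 to O3, and O3 to C9. You have an open chain, with the two oxygens O1 and O3 joined through the single carbon C2.

What sits at the reacting atoms? C2 bears two hydrogens and the two oxygens. O1 has the nitrogen on one side and C2 on the other, while O3 lies between C2 and C9. C9 bears O3, an amino group and a terminal methylene joined to it by a double bond.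

Which atoms carry the changes? There are four of them: O1, C2, O3 and C9. At the saddle point they form a ring of four atoms.

And what do you get? Two molecules come from one. C2 leaves with O3 as formaldehyde, `C=O`, with its new carbon-oxygen double bond. The other product is `C=N[O:1][C:9](=C)N`, where the new bond C9-O1 gives C9 an oxygen that still carries the nitrogen. The amino group and both drawn double bonds of the chain appear on each side of the arrow as they were.

Barriers from the minimum at the reactant end of the path, in electronic energy, in the gas phase, on geometries optimised at B3LYP-D3(BJ)/def2-SVP. This step's barrier reads 68.9 kcal/mol at B3LYP/def2-SVP and 67.5 kcal/mol at B3LYP-D3(BJ)/def2-SVP, a move by -1.4 kcal/mol. The class's own record, 112 steps computed alike: a median move of -0.7 kcal/mol, eight of ten from -1.5 kcal/mol to -0.1 kcal/mol: this step lies inside that span. Add the class's median to a barrier at B3LYP/def2-SVP: in eight of ten or more of these steps the sum lay within 0.8 kcal/mol of the barrier at B3LYP-D3(BJ)/def2-SVP; on a next step of the class allow for as much. For this step too the sum came within the allowance: 68.2 kcal/mol, 0.7 kcal/mol from its barrier at B3LYP-D3(BJ)/def2-SVP; with nothing added the two barriers lie 1.4 kcal/mol apart; this step is one of the 112 steps counted.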